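`FC(F)(F)[C:1]([CH:7]=[C:3]=[O:4])=[O:10].C[C:9](CF)=[O:2]>>C[C@@:9]1(CF)[O:10][C:1](C(F)(F)F)=[CH:7][C:3](=[O:4])[O:2]1`

`c1ccc(O[C:1]([CH:7]=[C:3]=[O:4])=[O:10])cc1.C[C:9](CF)=[O:2]>>C[C@@:9]1(CF)[O:10][C:1](Oc2ccccc2)=[CH:7][C:3](=[O:4])[O:2]1`

The pair shown is made of two reactions of a single class: each time, from left to right as drawn, a [4+2] cycloaddition of an alpha-oxoketene with a carbonyl compound to a 1,3-dioxin-4-one.

The ketone on the left-hand side is the same in the trifluoromethyl member and the phenoxy member: a carbonyl carbon C9, double-bonded to O2, that carries a methyl group and a fluoromethyl group. Its partner on that side, in each member, is an open chain in which C1, double-bonded to O10, is joined to C7, and C7 is joined by a double bond to the ketene carbon C3, which is double-bonded to O4. The right-hand side of each reaction is a single molecule with a six-membered ring. In that ring O10 links C9 to C1, C7 stands between C1 and C3, and O2 links C3 to C9. Two new bonds form in both members, O10-C9 and C3-O2. Three double bonds of the left-hand side are gone: O10-C1 drops to a single bond, C7-C3 drops to a single bond, and C9-O2 drops to a single bond. C1-C7 rises to a double bond. The one group that is changed stands on C1: a trifluoromethyl group in the trifluoromethyl member, joined to C1 through its carbon, and a phenoxy group in the phenoxy member, joined to C1 through its oxygen. On the left-hand side this group sits directly on C1, an atom whose bonds change, and on the right-hand side it sits on the same atom, now a ring atom, outside the ring. In the phenoxy member the phenyl ring lies beyond that oxygen, one atom removed from C1.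

Neither the kind of energy nor the medium changes: each number is an electronic reaction energy in the gas phase; a reaction energy is, for both members, the difference between the separate, relaxed molecules of the two sides, left-hand side subtracted from right-hand side; the structures of reactants and products were optimised once, at B3LYP-D3(BJ)/def2-SVP, and both levels use them; reaction energies are ranked with their signs, the more negative being the lower, and not ranked at 1.0 kcal/mol or less apart.

The reaction energies at B3LYP/def2-SVP are -23.5 kcal/mol (the trifluoromethyl member) and -13.8 kcal/mol (the phenoxy member); the difference comes to 9.7 kcal/mol, and the lower value belongs to the trifluoromethyl member.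

At B3LYP-D3(BJ)/def2-SVP, -29.9 kcal/mol is computed as the reaction energy of the trifluoromethyl member, -21.1 kcal/mol as that of the phenoxy member; the trifluoromethyl member's reaction energy is the lower of the two, by 8.8 kcal/mol.

The difference, the phenoxy member's reaction energy less the trifluoromethyl member's, is what a formal exchange would cost or give: the phenoxy member's reaction forwards together with the trifluoromethyl member's backwards.

Putting B3LYP-D3(BJ)/def2-SVP in place of B3LYP/def2-SVP shifts the trifluoromethyl member's reaction energy by -6.4 kcal/mol and the phenoxy member's by -7.3 kcal/mol: the difference goes from +9.7 kcal/mol to +8.8 kcal/mol, a change of 0.9 kcal/mol.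

For 828 counted pairs from 470 reactions of the class, by size, reaction energies shift by 5.6 kcal/mol in the median and differences change by 0.5 kcal/mol; eight in ten differences change by no more than 1.1 kcal/mol; a lower member is named at B3LYP/def2-SVP in 572 pairs; at B3LYP-D3(BJ)/def2-SVP that member stays lower in 503, gives way in 1, and the call is too close in 68; this pair was itself counted for the class.

Given a further pair from this class, carry the difference at B3LYP/def2-SVP over unchanged; eight times out of ten the difference at B3LYP-D3(BJ)/def2-SVP lies within 1.1 kcal/mol of that; the ranking is kept in 503 of 572 ranked pairs; for a single reaction energy the median shift is 5.6 kcal/mol: at least twice a difference's 0.5 kcal/mol; whether either level is right in itself, these counts do not say.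

This pair: a change of 0.9 kcal/mol in the difference, within the 1.1 kcal/mol that covers eight pairs in ten; and the trifluoromethyl member keeps the lower reaction energy from B3LYP/def2-SVP to B3LYP-D3(BJ)/def2-SVP.

How often such an estimate holds was counted on some computed cases of the class; for further cases it may hold less often.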